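Bonds to make and break in this step, for later me: `FC(F)(F)[C:4]#[N+:1][S-:9].C[C:5](C)=[CH:6]CC#N>>C[C:5]1(C)[C:4](C(F)(F)F)=[N:1][S:9][C@H:6]1CC#N`. One molecule is a three-atom chain, C4, N1, S9, with a triple bond between C4 and N1, a formal positive charge on N1 and a formal negative charge on S9. C4 carries the trifluoromethyl group, and S9 is the open end, bonded to N1 alone. The other molecule is an alkene with its double bond between C5 and C6. C5 carries two methyl groups and has no hydrogen. C6 carries one hydrogen and a cyanomethyl group, a methylene joined to a cyano group. The chain adds across the alkene: C4-C5 forms at one end and S9-C6 forms at the other, while no bond breaks outright. C4-N1 drops to a double bond and C5-C6 drops to a single bond. The product is a new five-membered ring with sulfur and nitrogen as neighbours and no formal charges left. In it C5 bears four carbons, and C6, now a stereocentre, bears S9.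

Of this reaction's class 41 reactions are computed by us and summarised on a card (the numbers of one class's reactions, counted together); each is, as drawn, a 1,3-dipolar cycloaddition of a nitrile sulfide to an alkene; all of them pair a nitrile sulfide with a trisubstituted alkene; their size: 13 to 18 non-hydrogen atoms in all. Electronic energies throughout, at ωB97M-V/def2-TZVP//B3LYP-D3(BJ)/def2-SVP in the gas phase; barriers are measured from the separated molecules. The card's median barrier is 9.8 kcal/mol, and eight of ten of its barriers lie between 6.9 kcal/mol and 12.0 kcal/mol. The card checks itself: one member is left out and estimated by the median of the rest, and so each in turn; the mean miss is 1.8 kcal/mol, and for 49% of the members the estimate comes within two kcal/mol. The card's estimate for this reaction, made without it, comes to 9.8 kcal/mol. The calculation on this reaction itself puts the barrier at 7.6 kcal/mol. Held against the range that eight in ten of the card's barriers fill, this barrier lies inside it. Estimate and calculation lie 2.2 kcal/mol apart, the estimate too high; on the mean the card errs by 1.8 kcal/mol, so this miss is about as large. At the saddle point, C4-C5: between 2.19 Å and 2.26 Å in eight of ten of the card's reactions, 2.21 Å by the card's estimate, 2.29 Å in the calculation; S9-C6: between 2.79 Å and 3.00 Å in eight of ten of the card's reactions, 2.87 Å by the card's estimate, 2.81 Å in the calculation.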